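Groups on the reacting atoms come first: in `C[c:4]1nc[cH:7][n:9][n:2]1.C[C:3]#[C:6]Br>>C[c:4]1nc[cH:7][c:6](Br)[c:3]1C.[N:9]#[N:2]` the ring carbon C4 bears a methyl group and C7 a hydrogen atom, while on the other molecule C3 bears a methyl group and C6 a bromine atom. As drawn, from left to right, this step is a Diels-Alder reaction of a triazine or pyridazine with an alkyne in which dinitrogen leaves in the same kinetic step. From the saddle point the path followed at this level leads down to the aromatic ring and dinitrogen and passes the bicyclic adduct's geometry without stopping at a minimum. On the left stand two molecules. One is a triazine, a six-membered ring of three nitrogen and three carbon atoms, with N2 and N9 as its two directly bonded nitrogens. The other is a short bromoalkyne, its triple bond being C3-C6. On the right stand two molecules as well: a six-membered ring with a single nitrogen atom, and dinitrogen. C4-C3 is a new bond and C7-C6 is a new bond, each joining a ring carbon of the triazine to an alkyne carbon. C4-N2 breaks and N9-C7 breaks, and these two losses cut the N2-N9 unit out of the ring. That unit is the dinitrogen of the right side, with N2-N9 drawn as a triple bond. C3-C6 is now a bond of the new ring, with C3 and C6 in the place that N2 and N9 held. The pairing as drawn: the methyl-bearing C4 bonds to the methyl-bearing C3, and the hydrogen-bearing C7 bonds to the bromine-bearing C6. The two methyl groups stand on adjacent ring carbons of the product. Geometries, harmonic frequencies and energies are all computed at B3LYP-D3(BJ)/def2-SVP in the gas phase; throughout this class two molecules become two others; both reaction energies are taken between the separate, relaxed molecules of the two sides, the reactant side's energy being taken off the product side's. A correction of +0.5 kcal/mol leads from this step's reaction energy of -100.2 kcal/mol in electronic energy to -99.7 kcal/mol with zero-point energy. Zero-point energy is what vibrations hold even at absolute zero: the correction is the product side's zero-point energy less the reactant side's. Over 2,071 computed steps of every class in which two molecules become two others (up to 23 non-hydrogen atoms), the corrections have their median at +1.2 kcal/mol; -0.2 kcal/mol to +1.8 kcal/mol holds four in five; for a step whose class is not counted, that gives: electronic reaction energy plus 1.2 kcal/mol, margin 1.4 kcal/mol. A step run backwards has the opposite correction, though, so that estimate holds only for steps like those counted. Counting this class alone, 156 steps give a median correction of +1.0 kcal/mol, four in five between +0.6 kcal/mol and +1.4 kcal/mol; this step lies under that range. On a further step of the class the estimate of the reaction energy with zero-point energy is its electronic reaction energy plus 1.0 kcal/mol, give or take 0.4 kcal/mol (how far that range reaches from its median); a margin here is on the correction alone, not on the reaction energy's own accuracy. On this step, by the count of molecules alone, -100.2 kcal/mol plus 1.2 kcal/mol gives -99.0 kcal/mol, 0.7 kcal/mol from the computed -99.7 kcal/mol: inside the count's margin of 1.4 kcal/mol. The class's rule yields -100.2 kcal/mol plus 1.0 kcal/mol, that is -99.2 kcal/mol, and leaves 0.5 kcal/mol to the computed -99.7 kcal/mol: outside the class's margin of 0.4 kcal/mol; of the two the class's rule lands nearer.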